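`COCC[C@@:9]1([O:2]C)[N:6]=[N:4]1`

A methoxy group, through its oxygen O2, and a two-carbon chain that ends in a second methoxy group sit on the ring carbon C9 of `COCC[C@@:9]1([O:2]C)[N:6]=[N:4]1`. The step as drawn is `COCC[C@@:9]1([O:2]C)[N:6]=[N:4]1>>COCC[C:9][O:2]C.[N:6]#[N:4]`. As drawn, from left to right, this step is a loss of dinitrogen from a diazirine to a carbene. The reactant holds a three-membered ring of one carbon and two nitrogens. In it C9 carries four single bonds: to N6, to N4, to O2 and to the methylene group of the chain. N6 and N4 are joined to each other by a double bond, and neither nitrogen bears any other substituent or any hydrogen. C9 bears no hydrogen either. The neighbour of C9 along the chain is a methylene group, a second methylene group stands next to it, and then come the ether oxygen and its methyl group; these atoms carry no labels, and no bond among them changes. O2 bears a methyl group. No atom of the reactant carries a formal charge. Two bonds break in this step: C9-N6 and C9-N4. Both belong to the ring, and the ring opens at both of them in the same step, which separates the two nitrogens from the carbon skeleton as one molecule. The products are `C[O:2][C:9]CCOC` and `[N:6]#[N:4]`. N6 and N4 now stand alone, joined by a triple bond, and C9 is a divalent carbon with two neighbours, O2 and the chain methylene group. C9-O2 is drawn as a single bond on both sides of the arrow. Barriers from the reactant at its lowest located minimum, in electronic energy, in the gas phase, on geometries optimised at B3LYP-D3(BJ)/def2-SVP. At B3LYP/def2-SVP this step's barrier is 28.4 kcal/mol, at B3LYP-D3(BJ)/def2-SVP 29.6 kcal/mol: a move by +1.2 kcal/mol. Of its class 53 steps are computed alike: for them that move has a median of -0.3 kcal/mol, and eight of ten lie between -0.9 kcal/mol and +0.6 kcal/mol: this step lies over the upper end of that span. A small median move, -0.3 kcal/mol: what counts on a next step of this class computed alike is the allowance, 0.9 kcal/mol around the barrier at B3LYP/def2-SVP with the median added: it held in eight of ten or more of these steps. This step's own sum, 28.1 kcal/mol, misses its barrier at B3LYP-D3(BJ)/def2-SVP by 1.5 kcal/mol: more than the allowance; with nothing added the two barriers lie 1.2 kcal/mol apart; this step is one of the 53 steps counted.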